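`Fc1c(F)c(F)c([C:3]2=[CH:2][CH2:7][CH2:8]2)c(F)c1F`

The bonds to account for are C7-C8, which has to break, and C7-C2, C3-C8 and C2-C3, which have to change order; no bond forms between atoms that were unbonded in the reactant: `Fc1c(F)c(F)c([C:3]2=[CH:2][CH2:7][CH2:8]2)c(F)c1F>>Fc1c(F)c(F)c([C:3]([CH:2]=[CH2:7])=[CH2:8])c(F)c1F`.

As drawn, from left to right, this step is an electrocyclic ring opening of a cyclobutene.

The reactant, `Fc1c(F)c(F)c([C:3]2=[CH:2][CH2:7][CH2:8]2)c(F)c1F`, has two rings joined by one single bond. The four-membered ring is made of C3, C2, C7 and C8, linked in that order and closed by the single bond between C8 and C3. The double bond of this ring is C2-C3, and C7-C8 is the single bond between the two methylene carbons. C2 carries one hydrogen and is bonded to C7. C3 carries no hydrogen; its third neighbour, beside C2 and C8, is a carbon of the pentafluorophenyl group. That group is a six-membered aromatic carbon ring with fluorine on each of its five other carbons, so the two positions next to the link to C3 both carry fluorine, and the ring has no hydrogen of its own.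

C7-C8 breaks, and the four-membered ring is lost with it. C2-C3 drops to a single bond, while C7-C2 and C3-C8 each rise to a double bond. No hydrogen changes its carbon. The product, `[CH2:7]=[CH:2][C:3](=[CH2:8])c1c(F)c(F)c(F)c(F)c1F`, is an open-chain diene: C7 and C8 are now methylene ends, C2 bears its one hydrogen, and C3 bears the pentafluorophenyl group.

The geometries come from B3LYP-D3(BJ)/def2-SVP; the barriers, electronic energies in the gas phase, count from the reactant at its lowest located minimum. From B3LYP-D3(BJ)/def2-SVP to B3LYP-D3(BJ)/def2-TZVP this step's barrier goes from 36.9 kcal/mol to 34.8 kcal/mol: by -2.1 kcal/mol. For that change the class's median is -2.1 kcal/mol over 208 steps computed alike; eight of ten lie between -2.4 kcal/mol and -1.6 kcal/mol; this step lies inside that span. Add the class's median to a barrier at B3LYP-D3(BJ)/def2-SVP: in eight of ten or more of these steps the sum lay within 0.5 kcal/mol of the barrier at B3LYP-D3(BJ)/def2-TZVP; on a next step of the class allow for as much. For this step the sum is 34.8 kcal/mol and the barrier at B3LYP-D3(BJ)/def2-TZVP 34.8 kcal/mol: 0.0 kcal/mol apart, within the allowance.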